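Here is the structure: `[C@@H:3](Cc1ccccc1)([C:2](=[O:4])[N:6]1[CH2:5]CCNC[CH2:1]1)c1ccccc1`. Start at the far phenyl ring and walk inward. One of its carbons carries a methylene group, and that methylene is bonded to C3. C3 carries a phenyl ring of its own and is the drawn stereocentre. From C3 the chain steps to C2, the carbonyl carbon, which holds O4 and is bonded to N6. N6 belongs to a diazepane ring, with the ring methylene groups C1 and C5 as its neighbours, and the ring's other nitrogen carries a hydrogen, well away from the action. No bond forms or breaks: this is a turn about the bond from carbon to nitrogen of a tertiary amide. The moving part is C2-N6: O4 and C3 sit on its carbon end, C1 and C5 on its nitrogen end. Both energies and geometries rest on a neural network potential, OrbMol v2.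

The drawing leaves plenty open: it shows start and end alike. Which ring carbon sits on the side of O4, and does that change? How far do the torsions about C2-N6 travel, and where do the ring carbons go on the way? What happens to the bond itself, and does N6 keep its shape? What does the trip cost?

Take the ends of the motion first. C1 and C5 trade places: C1 is on the side of O4 in the starting form, C5 in the final form. Now follow the angles. At the top of the barrier the torsion angle O4-C2-N6-C5 comes to 70°; it is about 170° in the starting form and about 0° in the final form. The dihedral angle O4-C2-N6-C1 moves from about 5° in the starting form to -66° at the top of the barrier and to about -170° in the final form. At the top of the barrier both groups on N6 lean toward O4, one on each face of the carbonyl plane.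

Next, the bond itself and its surroundings. At the top of the barrier C2-N6 comes to 1.43 Å; it is 1.36 Å in the starting form and 1.36 Å in the final form. The angle sum at N6 moves from 359° through about 345° at the top of the barrier to 359°. At the top of the barrier C2-O4 stands at 1.21 Å; it is 1.22 Å in the starting form and 1.22 Å in the final form. At the top of the barrier C2-C3 stands at 1.52 Å; it is 1.53 Å in the starting form and 1.53 Å in the final form.

Now for the energy ledger. Values are gas-phase electronic energy, measured from the first minimum. The trip costs a climb of 21.1 kcal/mol to the saddle point. The barrier belongs to one starting conformer. The same saddle point also gives a barrier of 18.6 kcal/mol for the way back. Counted from the start, the final form is 2.5 kcal/mol higher. OrbMol v2 was fitted to ωB97M-V with def2-TZVPD. One last entry for my notes concerns the path itself. Only one of the two ways over the top was calculated.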